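Methoxy member: `CO[C:1](=[CH2:5])[CH2:8][O:3][C:4]#[N:2]>>CO[C:1]([CH2:5][N:2]=[C:4]=[O:3])=[CH2:8]`

Methoxycarbonyloxy member: `COC(=O)O[C:1](=[CH2:5])[CH2:8][O:3][C:4]#[N:2]>>COC(=O)O[C:1]([CH2:5][N:2]=[C:4]=[O:3])=[CH2:8]`

As drawn, from left to right, either reaction is a [3,3]-sigmatropic rearrangement of an allylic cyanate or thiocyanate to an isocyanate or isothiocyanate.

One change separates the two structures: the group on C1 is methoxy in the methoxy member and methoxycarbonyloxy in the methoxycarbonyloxy member. In both, an oxygen joins that group to C1. This oxygen carries a methyl group in the methoxy member, and in the methoxycarbonyloxy member it carries a carbonyl carbon with a methoxy group on it. The rest of each reactant is shared: C1 has a double bond to the methylene carbon C5 and a single bond to the methylene carbon C8. C8 bears the cyanate, with O3 on C8, then C4, then N2 at the end of the triple bond. The six atoms N2, C4, O3, C8, C1 and C5 make a chain with N2 and C5 at its ends. In both reactions N2-C5 forms and O3-C8 breaks. C4-O3 rises to a double bond, N2-C4 goes from triple to double, C1-C5 drops to a single bond and C8-C1 rises to a double bond. The changed group sits on C1, the middle carbon of the allyl unit, directly next to C5 and C8, the two carbons that form and break bonds. Each product is an allylic isocyanate: N2, C4 and O3 make up the isocyanate on C5, C8 is the terminal methylene, and the group on C1 stays in place.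

A barrier means, for both members, the height above the reactant at its lowest located minimum; every barrier below is an electronic energy in the gas phase; two barriers that lie 1.0 kcal/mol or less apart count as too close to call; each structure is the one optimised at B3LYP-D3(BJ)/def2-SVP, whatever the level of its energy. At B3LYP/def2-SVP the barrier is 21.2 kcal/mol for the methoxy member and 19.0 kcal/mol for the methoxycarbonyloxy member, a gap of 2.2 kcal/mol with the methoxycarbonyloxy member as the lower. For the methoxy member the barrier at B3LYP-D3(BJ)/def2-SVP is 19.0 kcal/mol, for the methoxycarbonyloxy member it is 18.9 kcal/mol; at 0.1 kcal/mol apart the two are too close to call. With the change of level the methoxy member's barrier moves by -2.2 kcal/mol and the methoxycarbonyloxy member's by -0.1 kcal/mol: the gap (the methoxycarbonyloxy member's barrier less the methoxy member's) goes from -2.2 kcal/mol to -0.1 kcal/mol and so moves by 2.1 kcal/mol. Across 206 counted pairs of 148 reactions in this class, a barrier's move has a median size of 1.5 kcal/mol, a gap's move one of 0.5 kcal/mol, and eight of ten gaps move by no more than 1.2 kcal/mol; among the 144 pairs with a called gap at B3LYP/def2-SVP the order is the same at B3LYP-D3(BJ)/def2-SVP for 132, the other way round for none and too close to call for 12; this pair is one of those counted. With a further pair of the class in view, the gap at B3LYP-D3(BJ)/def2-SVP is usually found within 1.2 kcal/mol of the gap at B3LYP/def2-SVP; a single barrier is another matter: its median move, 1.5 kcal/mol, is at least twice the gap's, 0.5 kcal/mol; none of these numbers says how accurate either level is. Worked on this pair: a move of 2.1 kcal/mol, beyond the 1.2 kcal/mol that eight of ten keep; the methoxycarbonyloxy member has the lower barrier at B3LYP/def2-SVP; at B3LYP-D3(BJ)/def2-SVP the two are too close to call.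

How often such an estimate holds was counted on some computed cases of the class; for further cases it may hold less often.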